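Which bonds have to be made and broken in `C[C@H:7](/[C:3](N)=[NH+:9]\[CH2-:4])[CH2:1]O>>C/[CH:7]=[C:3](\N)[NH:9][CH2:4][CH2:1]O`?

This step is classed by the bonds that change in it: a carbon-carbon bond forms, a carbon-carbon bond breaks, a carbon-carbon single bond becomes a double bond and a carbon-nitrogen double bond becomes a single bond; the other members are steps that start from one molecule, taken from a public data set and computed anew, that share this pattern. In the steps of one class the same bonds change and the same ones share an atom; the members have at most 9 non-hydrogen atoms.

Let us take it patiently, atom by atom. C1-C4 has to be made and C1-C7 has to be broken: C1, with the hydroxyl group it carries, is bonded to C7 on the left of the arrow and to C4 on the right. The reactant is one open-chain molecule with two formal charges on neighbouring atoms. N9 bears the positive charge and a hydrogen, and a double bond joins it to C3. C4 is a methylene end on N9 and bears the negative charge. C3 carries an amino group and is bonded to C7. C7 is a stereocentre as drawn, with a methyl group and a hydrogen beside its bonds to C3 and C1.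

The product is neutral. C4 and C1 now make up a hydroxyethyl arm on N9, and N9 has a single bond to C3. C3-C7 rises to a double bond, and C7 now bears the methyl group, a hydrogen and that double bond.

B3LYP-D3(BJ)/def2-SVP, gas phase, for energies, geometries and harmonic frequencies alike; in this class one molecule passes through the saddle point, and both barriers count from the minimum at the reactant end of the path. No vibration is ever at rest; what all of them keep at absolute zero is the zero-point energy, and its change enters the barrier. This step's barrier is 44.8 kcal/mol in electronic energy and 42.7 kcal/mol with zero-point energy: a correction of -2.1 kcal/mol. The class is counted over 35 steps: their median correction is -2.0 kcal/mol, and four in five of them fall between -2.3 kcal/mol and -0.6 kcal/mol; the step told here lies inside that range. A margin of 1.4 kcal/mol around the electronic barrier less 2.0 kcal/mol took in at least four in five of these steps: keep it for a further step. 44.8 kcal/mol less 2.0 kcal/mol leaves 42.8 kcal/mol; computed: 42.7 kcal/mol; the gap, 0.1 kcal/mol, lies inside the margin.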